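A: The bonds to name in `COc1cccc([C:5]2=[C:1](C)[CH2:4][O:6][C:7](=O)[CH2:2]2)c1>>COc1cccc([C:5]([C:1](C)=[CH2:4])=[CH2:2])c1.O=[C:7]=[O:6]` are C2-C7 and C4-O6; both break, and no new bond joins atoms that were apart.

B: What happens to the ring that holds them?

A: The drawn ring has six atoms: C5, C1, C4, O6, C7 and C2. It opens, and O6 departs on C7 as carbon dioxide. C5 carries the methoxyphenyl group, C1 the methyl group.

B: And the bonds that stay?

A: C2-C5 rises to a double bond and C1-C4 rises to a double bond, while C5-C1 drops to a single bond. O6-C7 rises to a double bond as well.

B: Give the step its name.

A: As drawn, from left to right, this step is a retro-hetero-Diels-Alder loss of carbon dioxide from a 3,6-dihydro-2-pyranone to a diene.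

B: Where was the geometry found?

A: The saddle point and the minima on both sides were optimised at B3LYP-D3(BJ)/def2-SVP. Every other level is a single point on those geometries.

B: Two questions are open, then. How high is the barrier at each level, and how far does the number differ from level to level?

A: What follows is electronic energy at B3LYP-D3(BJ)/def2-SVP in the gas phase wherever nothing else is named, with each barrier counted from the reactant at its lowest located minimum. The calculation finds a 36.4 kcal/mol barrier in electronic energy above the reactant at its lowest located minimum at B3LYP-D3(BJ)/def2-SVP in the gas phase for this step.

B: What does the next level give, the one on the same basis set?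

A: That single point gives a 38.2 kcal/mol barrier in electronic energy above the reactant at its lowest located minimum at B3LYP/def2-SVP//B3LYP-D3(BJ)/def2-SVP in the gas phase.

B: And the pair of levels that differ from each other in basis set alone?

A: The step costs a 45.8 kcal/mol barrier in electronic energy above the reactant at its lowest located minimum at M06-2X/6-31G(d)//B3LYP-D3(BJ)/def2-SVP in the gas phase. Its partner level yields a 44.4 kcal/mol barrier in electronic energy above the reactant at its lowest located minimum at M06-2X/def2-TZVP//B3LYP-D3(BJ)/def2-SVP in the gas phase.

B: One level remains.

A: There the saddle point carries a 44.6 kcal/mol barrier in electronic energy above the reactant at its lowest located minimum at ωB97X-D/def2-SVP//B3LYP-D3(BJ)/def2-SVP in the gas phase.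

B: Now the reaction energies, with the diene and carbon dioxide apart, set against the reactant.

A: The calculation puts the step at a 4.6 kcal/mol reaction energy in electronic energy between the separate, relaxed molecules of the two sides at B3LYP-D3(BJ)/def2-SVP in the gas phase. The next single point gives a 0.4 kcal/mol reaction energy in electronic energy between the separate, relaxed molecules of the two sides at B3LYP/def2-SVP//B3LYP-D3(BJ)/def2-SVP in the gas phase. The pair of levels gives a 9.3 kcal/mol reaction energy in electronic energy between the separate, relaxed molecules of the two sides at M06-2X/6-31G(d)//B3LYP-D3(BJ)/def2-SVP in the gas phase and a 3.2 kcal/mol reaction energy in electronic energy between the separate, relaxed molecules of the two sides at M06-2X/def2-TZVP//B3LYP-D3(BJ)/def2-SVP in the gas phase. The remaining level comes to an 8.2 kcal/mol reaction energy in electronic energy between the separate, relaxed molecules of the two sides at ωB97X-D/def2-SVP//B3LYP-D3(BJ)/def2-SVP in the gas phase.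

B: Back to the barrier. What is the shift at each single point, measured from the level of the geometries, in the same order?

A: Starting on the same basis set, in electronic energy in the gas phase, the change from B3LYP-D3(BJ)/def2-SVP to B3LYP/def2-SVP//B3LYP-D3(BJ)/def2-SVP raises the barrier, counted from the reactant at its lowest located minimum, by 1.8 kcal/mol.

B: The pair?

A: For its opening member, in electronic energy in the gas phase, the change from B3LYP-D3(BJ)/def2-SVP to M06-2X/6-31G(d)//B3LYP-D3(BJ)/def2-SVP raises the barrier, counted from the reactant at its lowest located minimum, by 9.5 kcal/mol. For its partner, in electronic energy in the gas phase, the change from B3LYP-D3(BJ)/def2-SVP to M06-2X/def2-TZVP//B3LYP-D3(BJ)/def2-SVP raises the barrier, counted from the reactant at its lowest located minimum, by 8.1 kcal/mol.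

B: And the remaining level?

A: For that one, in electronic energy in the gas phase, the change from B3LYP-D3(BJ)/def2-SVP to ωB97X-D/def2-SVP//B3LYP-D3(BJ)/def2-SVP raises the barrier, counted from the reactant at its lowest located minimum, by 8.2 kcal/mol.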